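Question: which bonds change in this step, and how high is its barrier?

The step as drawn is `N#Cc1cccc([CH2:7]/[CH:1]=[CH:5]\[CH:3]=[CH:6]/[CH:10]=[CH2:8])c1>>N#Cc1cccc(/[CH:7]=[CH:1]/[CH:5]=[CH:3]\[CH:6]=[CH:10]/[CH3:8])c1`, in which the methylene carbon C7 bears a benzene ring with a cyano group meta to it, and C1, next to C7, opens a triene that ends in the methylene carbon C8.

As drawn, from left to right, this step is a [1,7]-sigmatropic hydrogen shift.

The reactant holds a chain of seven carbons, C7, C1, C5, C3, C6, C10 and C8, attached to the benzene ring through C7. C7 carries two hydrogens, one of them H7, and is bonded otherwise to the ring and to C1. C8 also carries two hydrogens, and its one carbon neighbour is C10. The reacting carbons C7 and C8 thus bear only carbon and hydrogen, and the nitrogen of the cyano group is the one heteroatom in the molecule. The double bonds are drawn at C1-C5, C3-C6 and C10-C8, the first two of them cis.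

H7 is the atom that changes its partner: H7-C7 breaks and H7-C8 forms. One bond thus forms and one breaks, and the carbon skeleton stays connected as it was. Along the chain, C7-C1 rises to a double bond, C5-C3 rises to a double bond and C6-C10 rises to a double bond. In the same step, C1-C5 drops to a single bond, C3-C6 drops to a single bond and C10-C8 drops to a single bond.

In the product, C8 is a methyl group holding the former H7, and C7 bears the benzene ring, one hydrogen and a trans double bond to C1, while the new double bonds C5-C3 and C6-C10 are drawn cis.

Electronic energies in the gas phase, barriers from the reactant at its lowest located minimum; both levels on geometries from B3LYP-D3(BJ)/def2-SVP. The barrier of this step: 18.2 kcal/mol at B3LYP-D3(BJ)/def2-SVP; 20.4 kcal/mol at B3LYP-D3(BJ)/def2-TZVP; the move, +2.2 kcal/mol. Among the 210 steps of its class computed alike the median move is +2.2 kcal/mol; between +1.7 kcal/mol and +2.8 kcal/mol lie eight of ten: this step lies inside that span. For a next step of this class computed alike: add the class's median to the barrier at B3LYP-D3(BJ)/def2-SVP and allow for 0.6 kcal/mol: in eight of ten or more of these steps the sum lay that near the barrier at B3LYP-D3(BJ)/def2-TZVP. For this step the sum is 20.4 kcal/mol and the barrier at B3LYP-D3(BJ)/def2-TZVP 20.4 kcal/mol: 0.0 kcal/mol apart, within the allowance; without the median added the miss is 2.2 kcal/mol; this step is itself among the 210 steps counted.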